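Let us start with the bonds that have to change in `CC(C)O[C@@H:3]1[C:4](C)=[CH:2][S:5]1>>CC(C)O/[CH:3]=[C:4](\C)[CH:2]=[S:5]`: S5-C3 breaks, and it is the one bond that goes. In the same drawing S5-C2 rises to a double bond, C4-C3 rises to a double bond, and C2-C4 drops to a single bond. The ring opens, and the drawing ends in an open chain with sulfur doubly bonded to C2.

Now we change one thing. In the isopropoxy member, `C[C:4]1=[CH:2][S:5][C@@H:3]1OC(C)C`, C3 carries the isopropoxy group through its oxygen; in the fluoro member, `C[C:4]1=[CH:2][S:5][C@H:3]1F`, C3 carries fluorine. The group we vary sits directly on an atom that loses a bond in this step. Three questions go on the board. How high is the barrier with each group on C3? What does the breaking bond look like at each transition state? Where does each step end?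

We begin with the energies, and for these energies are given in electronic energy at ωB97M-V/def2-TZVP//B3LYP-D3(BJ)/def2-SVP in the gas phase and a barrier is counted from the reactant at its lowest located minimum, unless something else is named. With the two groups side by side, going from the isopropoxy member to the fluoro member raises the barrier in electronic energy above the reactant at its lowest located minimum at ωB97M-V/def2-TZVP//B3LYP-D3(BJ)/def2-SVP in the gas phase by 8.2 kcal/mol, from 14.4 kcal/mol to 22.6 kcal/mol.

Next we put the two transition states next to each other. C3 is the atom with the group on it. The bond to ask about is S5-C3. We follow it through its bond order, and bond orders are Wiberg bond orders in the IAO basis, at B3LYP-D3(BJ)/def2-SVP. How far has S5-C3 travelled between reactant and product in each member? The share of its change in bond order that S5-C3 has made at the transition state of the isopropoxy member, 52%, and that at the transition state of the fluoro member, 49%, are about the same. And where does each saddle point stand on the path? The transition state is central in both members.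

Now we go on to the open chains at the end of the path, where the reaction energy in electronic energy between the reactant and the product, each at its lowest located minimum at ωB97M-V/def2-TZVP//B3LYP-D3(BJ)/def2-SVP in the gas phase for the fluoro member, -5.9 kcal/mol, is higher than that for the isopropoxy member, -9.6 kcal/mol. A second pair of barriers belongs on the board: the barrier in electronic energy above the reactant at its lowest located minimum at B3LYP-D3(BJ)/def2-SVP in the gas phase for the fluoro member, 16.3 kcal/mol, is higher than that for the isopropoxy member, 8.8 kcal/mol.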